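What does this selenium compound do in this step, and how high is its barrier?

Start with the drawing and with the groups at the reacting atoms: `C[Se@@:3](=[O:9])[CH2:8][CH2:5]CCl>>C[Se:3][OH:9].ClC[CH:5]=[CH2:8]`. As drawn, from left to right, this step is a selenoxide syn elimination. The reactant, `C[Se@@:3](=[O:9])[CH2:8][CH2:5]CCl`, is a selenoxide with a three-carbon chain. Se3 carries a methyl group, the doubly bonded O9 and the chain end C8, a methylene carbon. C5, the neighbouring chain carbon, holds H5 and a chloromethyl group. H5 passes from C5 to O9: the H5-C5 bond breaks and the H5-O9 bond forms. The C8-Se3 bond breaks too, and the molecule comes apart into two products. The selenium product, `C[Se:3][OH:9]`, has O9 singly bonded to Se3 and carrying H5. The other product is `[CH2:8]=[CH:5]CCl`, allyl chloride. C5-C8 rises to a double bond.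

A solvent model enters by single points alone, on the geometries optimised in the gas phase; a barrier is counted from the reactant at its lowest located minimum; one level serves throughout, B3LYP-D3(BJ)/def2-SVP, and the energies are electronic. For this step the calculation gives a barrier of 19.1 kcal/mol in the gas phase and of 20.0 kcal/mol in a conductor-like polarizable continuum model of toluene, a shift of +0.9 kcal/mol with the change of medium. Across the 134 steps counted in this class, this change of medium moves the barrier by +1.1 kcal/mol in the median; +0.4 kcal/mol to +1.5 kcal/mol covers eight of ten steps; this step is one of the counted; it lies within that span. When a further step of the class is taken up, the barrier in the gas phase plus 1.1 kcal/mol serves as the estimate of the one in the conductor-like model of toluene; the margin on that is 0.7 kcal/mol, the span's greatest distance from the median; the margin tells how well the one medium's barrier can stand in for the other's, nothing on the continuum model's accuracy; more than half of the median shift is margin here (0.7 kcal/mol of 1.1 kcal/mol): the direction carries to a further step, the size much less so. For the step at hand, 19.1 kcal/mol plus 1.1 kcal/mol gives 20.2 kcal/mol; the calculation in the conductor-like model of toluene gives 20.0 kcal/mol; the gap, 0.2 kcal/mol, lies inside the margin; with nothing added the gap would be 0.9 kcal/mol.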